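To the forecaster, the pair `CO` and `[H]/N=C(C)\C(C)=N\[H]` would exchange partners within a small ring of reacting atoms, and it reasoned that such an exchange should be costly. The labelled reaction is `C[OH:7].[H]/N=[C:1](C)\[C:3](C)=N\[H]>>[H]/N=[C:1](/C)[O:7]C.[H]/N=[CH:3]\C`. Two bonds form, H7-C3 and O7-C1. Two bonds break, O7-H7 and C3-C1. The four reacting atoms make a ring of four at the transition state, and the products are `[H]/N=C(/C)OC` and `[H]/N=C\C`.

The forecaster reasoned that a carbon-carbon single bond between two imine carbons offers no ready handle for cleavage, so the barrier should be high. It thought that some relief could come from C1, which O7 might attack as a nucleophile attacks an imine carbon. It also thought that C3 could leave with some carbanion character, to be quenched by H7. The forecaster judged this help to be limited, because the emerging lone pair on C3 would gain nothing from the neighbouring carbon-nitrogen double bond. On the energy balance the forecaster argued that the bonds lost and the bonds gained should roughly cancel. For the geometry, the forecaster assumed that C3-C1 would have to be stretched substantially before C3 could accept the hydrogen. It reasoned that C3 should be a poor base until then, so O7-H7 was expected to be noticeably but not completely stretched, with H7 shared between O7 and C3. Because the balance should be near even and both breaking bonds would be about equally elongated, the forecaster concluded that the transition state would be central.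

The RGD1 data set reports no path followed from this saddle point at a DFT level; it assigned the saddle point to this reaction with a trained classifier. The saddle point and the energies are the set's: electronic energies at B3LYP-D3/TZVP in the gas phase, each side as the set optimised it, each molecule on its own. Ours, at B3LYP-D3(BJ)/def2-SVP on the set's geometries, are the bond orders (Wiberg, IAO basis) and the IAO charges.

The geometry of the four-membered ring comes before the energies. For the bond of methanol that breaks, the optimised saddle point has an O7-H7 distance of 1.18 Å at the transition state; the forecast of 1.25 Å for O7-H7 was 0.07 Å too long, which counts as a hit. The carbon-carbon bond of the diimine shows a C3-C1 distance of 2.27 Å. On that separation: the forecast of 2.05 Å for C3-C1 was 0.22 Å too short. The two forming contacts complete the ring, with an H7-C3 distance of 1.42 Å and an O7-C1 distance of 1.97 Å.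

Bond orders give a second reading of the same picture. Among the breaking pair, the bond order of C3-C1 at the transition state, 0.25, is smaller than that of O7-H7, 0.43. Among the forming pair, the bond order of H7-C3 at the transition state, 0.38, and that of O7-C1, 0.37, are about the same. Each bond order can be set against its values in the reactants and in the products. For the breaking bonds, C3-C1 has made 74% of its change in bond order at the transition state, and O7-H7 has made 50% of its change in bond order. These bonds are thus less equally elongated than the forecaster guessed, with C3-C1 further broken than O7-H7. For the forming bonds, H7-C3 has made 41% of its change in bond order, and O7-C1 has made 35% of its change in bond order. Over the whole ring, the four forming and breaking bonds have made 50% of their change in bond order on average. As to where the saddle point lies between the two sides, the blind forecast that the transition state would be central holds: the transition state is central.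

The energies remain. The two sides are separated by a reaction energy that comes to -3.4 kcal/mol. For the back reaction the data set has a 75.0 kcal/mol reverse barrier above the separate products. In the forward direction the calculation gives a barrier of 71.6 kcal/mol above the separate reactants; the blind forecast of 75.0 kcal/mol for the barrier was 3.4 kcal/mol too high. A second calculation, at the more reliable ωB97M-V/def2-TZVP//B3LYP-D3(BJ)/def2-SVP and with each molecule at its lowest located minimum, gives this step a forward barrier of 79.1 kcal/mol.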